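The forecaster thought at once of a hydrogen hopping between two neighbouring atoms. In the reactant `C=N/[N:2]=[CH:1]\[C-:3]=[NH2+:6]` the hydrogen H1 sits on C1, and in the product `C=N[NH:2][C:1]#[C:3][NH2:6]` it sits on N2, the atom next to C1. As drawn, C1-H1 breaks and N2-H1 forms. The formal charges on C3 and N6 of the reactant are gone in the product.

How was the electron flow pictured? The forecaster pictured the lone pair on C3 pushing toward C1. It reasoned that the pi electrons between C1 and N2 would then be forced onto N2, where they could pick up the departing hydrogen.

How high would the climb be? The forecaster reasoned that the hydrogen would have to pass through a tight three-centre arrangement over the neighbouring atoms, which should carry a penalty. It thought that the carbanion at C3 and the amino group at N6 would make C1 a good hydrogen donor and N2 a good acceptor, so it expected a barrier that was moderate and not prohibitive.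

Where would the saddle point lie? The forecaster argued that so compact a shift could not be very uneven in its bond lengths. It expected the loss of the charge separation to pull the geometry toward the reactant side, so that C1-H1 should stay the shorter of the two contacts to hydrogen. It guessed a central transition state.

Now to the optimised saddle point, where H1, C1 and N2 make up a three-membered ring. It carries a single imaginary frequency of 1712i cm-1, and the path runs in one stage.

What is the distance to nitrogen? The optimised structure has N2-H1 measuring 1.35 Å at the transition state, against N2-H1 measuring 1.02 Å at the product end of the path. The blind forecast of 1.36 Å for N2-H1 at the transition state is 0.01 Å longer than the calculated value and counts as a hit.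

What is the distance to carbon? The calculation finds C1-H1 measuring 1.27 Å, set beside C1-H1 measuring 1.10 Å at the reactant end of the path. For this second contact, the blind forecast of 1.32 Å for C1-H1 at the transition state is 0.05 Å longer than the calculated value and counts as a hit.

What does the climb cost? For all energies, the level is M06-2X/def2-TZVP//B3LYP-D3(BJ)/def2-SVP in the gas phase and the energies are given in electronic energy, unless something else is named; a barrier is counted from the minimum at the reactant end of the path. The hydrogen shift has a barrier in electronic energy above the minimum at the reactant end of the path at M06-2X/def2-TZVP//B3LYP-D3(BJ)/def2-SVP in the gas phase that comes to 59.6 kcal/mol. On the height, the blind forecast of 29.0 kcal/mol for the barrier in electronic energy above the minimum at the reactant end of the path at M06-2X/def2-TZVP//B3LYP-D3(BJ)/def2-SVP in the gas phase lies 30.6 kcal/mol under the calculated value.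

How far have the bonds come at the top? Here by bond order is meant the Wiberg bond order in the IAO basis, by charge the IAO charge, at B3LYP-D3(BJ)/def2-SVP. In these terms N2-H1 has covered 42% of the way to its product bond order at the transition state, and C1-H1 has covered 51% of the way to its product bond order. In the backbone the saddle point shows a bond order of 1.94 for C3-C1 and a bond order of 1.43 for C3-N6. On average the two forming and breaking bonds stand at 47% of their change in bond order. As to the place of the saddle point along the path, the blind forecast that the transition state would be central holds: the transition state is central.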